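The cyclopentyl member is `C1CCC(CC[S@@H+:7][SiH2-:6])C1>>C1CCC(CC[S:7][SiH3:6])C1`, and the 3-methoxyphenyl member is `COc1cccc(CC[S@@H+:7][SiH2-:6])c1>>COc1cccc(CC[S:7][SiH3:6])c1`. Each of the two reactions drawn here, read from left to right, is a shift of a hydrogen from sulfur to silicon in the Lewis adduct of a silylene with a single thiol molecule, the second half of the insertion into the S-H bond, computed in the gas phase.

Both reactions keep the same reacting core and the same chain. In each reactant, sulfur S7 carries three substituents: the hydrogen H7, the silicon Si6 and a chain of two methylene groups. S7 bears a formal positive charge; Si6 bears a formal negative charge and holds two hydrogens of its own, which stay on it throughout. In both reactions, the Si6-H7 bond forms and the S7-H7 bond breaks, so H7 passes from S7 to Si6. The one group changed from member to member stands at the other end of the chain, on the methylene carbon two bonds from S7. It sits on neither S7 nor Si6, nor on the carbon bonded to S7. In the cyclopentyl member this group is a saturated ring of five carbons, joined to the chain through one ring carbon. In the 3-methoxyphenyl member it is a benzene ring, joined to the chain through one ring carbon, with a methoxy group on the ring carbon next but one to that point. Each product is a neutral sulfide: S7 keeps the chain and Si6 and carries no hydrogen, and Si6 now holds three hydrogens, the former H7 among them.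

The zero of both barriers is the reactant at its lowest located minimum; no structure is optimised anew for either level: the geometries are those of B3LYP-D3(BJ)/def2-SVP; all barriers here are electronic energies in the gas phase; no lower barrier is named where the two lie within 1.0 kcal/mol. At B3LYP-D3(BJ)/def2-SVP the barrier is 15.4 kcal/mol for the cyclopentyl member and 16.1 kcal/mol for the 3-methoxyphenyl member; with 0.7 kcal/mol between the two, the barriers are too close to call. The cyclopentyl member's barrier stands at 19.2 kcal/mol and the 3-methoxyphenyl member's at 20.7 kcal/mol at ωB97M-V/def2-TZVP; the gap is 1.5 kcal/mol, and the lower barrier is the cyclopentyl member's. Between B3LYP-D3(BJ)/def2-SVP and ωB97M-V/def2-TZVP the two barriers move by +3.8 kcal/mol (the cyclopentyl member) and +4.6 kcal/mol (the 3-methoxyphenyl member); taken as the 3-methoxyphenyl member's barrier less the cyclopentyl member's, the gap is +0.7 kcal/mol at B3LYP-D3(BJ)/def2-SVP and +1.5 kcal/mol at ωB97M-V/def2-TZVP, a move of 0.8 kcal/mol. Over 123 counted pairs, made of 117 reactions of this class, a gap moves by 0.5 kcal/mol in the median where a barrier moves by 3.8 kcal/mol (sizes alone), and by 0.9 kcal/mol or less in eight pairs of ten; of the 50 pairs whose gap is called at B3LYP-D3(BJ)/def2-SVP, the order at ωB97M-V/def2-TZVP is the same in 42, the reverse in none and too close to call in 8; the class's count takes in this pair too. As for a further pair of this class, the gap at B3LYP-D3(BJ)/def2-SVP carries over to ωB97M-V/def2-TZVP as it is, within 0.9 kcal/mol in eight cases of ten; the barriers themselves move at least twice as far: 3.8 kcal/mol in the median against 0.5 kcal/mol; the 0.9 kcal/mol comes from the spread of the gaps' moves and says nothing of the error of either level. Worked on this pair: a move of 0.8 kcal/mol, within the allowance of 0.9 kcal/mol; the order of the two is too close to call at B3LYP-D3(BJ)/def2-SVP and called at ωB97M-V/def2-TZVP, with the cyclopentyl member the lower.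

How often such an estimate holds was counted on some computed cases of the class; for further cases it may hold less often.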